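What does the drawing itself show? `n1c2c([nH]c(nc2cnc1N[C@@H](CC)[CH:7]=[CH2:4])=O)Nc1cc(c(F)cc1)Cl.C1C(CCCC1)[C:1]#[N+:6][O-:5]>>Clc1cc(ccc1F)Nc1c2c(nc(=O)[nH]1)cnc(n2)N[C@H]([C@@H:7]1[CH2:4][C:1](C2CCCCC2)=[N:6][O:5]1)CC`. On the left, C4 is a bare methylene end, double-bonded to C7. C7 carries one hydrogen and a branched carbon. That carbon bears an ethyl group and an amino nitrogen, and the nitrogen links it to a fused two-ring system with a chlorofluorophenylamino group. In the other reactant, C1 carries a cyclohexyl ring and is triple-bonded to N6, and N6 is bonded to O5. N6 bears the formal plus charge and O5 the formal minus charge.

As drawn, the step is a cycloaddition of a nitrile oxide to a terminal alkene.

What has to change? The new bonds are C4-C1 and C7-O5, and the product carries a new five-membered ring. In the product C4-C7 drops to a single bond. C1-N6 is a double bond there.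

What could one foresee from this alone? The forecaster saw the structures, the changing bonds, the method and what was asked, but no number. The forecaster judged the alkene unactivated. It reasoned that the substituent on C7 would withdraw electrons only mildly. It expected a barrier slightly above that of separated partners because some binding between the partners should be lost at the saddle point. It reasoned that C4-C1 should be the shorter forming bond because C4 should be accessible and C1 should carry the largest orbital coefficient. C7-O5 was expected to be longer because C7 should be more hindered and the oxygen should interact at longer range. Both energies and geometries were obtained with a neural network potential named OrbMol v2. The potential was trained to match ωB97M-V with def2-TZVPD. A small network taught on similar steps at the potential's target DFT level corrected geometries and energies alike.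

So what do the distances at the saddle point look like? The calculated structure has 2.17 Å for C4-C1 and 2.26 Å for C7-O5 at the transition state. For the carbon-carbon contact, the forecast of 2.25 Å for C4-C1 is 0.08 Å longer than the calculated value. The forecast of 2.40 Å for C7-O5 is 0.14 Å longer than the calculated value. The product has a C4-C1 distance of 1.51 Å at the path's end and C7-O5 measuring 1.44 Å in the path's last minimum.

Distances alone leave open how much bonding exists at those separations. GFN2-xTB supplied charges and Wiberg bond orders. The forming bonds show a bond order of 0.28 for C4-C1 at the transition state and a bond order of 0.20 for C7-O5. Within the partners, the same structure has a bond order of 1.69 for C4-C7, a bond order of 2.10 for C1-N6 and a bond order of 1.35 for N6-O5.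

Which partner supplies electrons? The substrate has given up electron density at the saddle point, and the cyclohexyl nitrile oxide has taken up electron density at the transition state.

How high is the climb? Barriers are counted from the complex of both partners, in gas-phase electronic energy. The calculation shows a 22.3 kcal/mol barrier. On the height, the blind forecast of 16.5 kcal/mol for the barrier lies 5.8 kcal/mol under the calculated value. The barrier starts from a single arrangement and conformer of the partners, and a lower one is not ruled out.

One question remains: what does the product side lie at? The step comes out with a reaction energy of -40.0 kcal/mol, between the minima at either end.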